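`CC[C:5]#[N+:4][CH2-:2].C[C:1]#[C:6]c1ccc(C#N)cc1`

Start with the bonds that have to be made: C5-C6 and C2-C1, two new bonds, and you will find no drawn bond that has to be broken outright. Here is the reaction as drawn, labels included, so keep your eye on the numbered atoms: `CC[C:5]#[N+:4][CH2-:2].C[C:1]#[C:6]c1ccc(C#N)cc1>>CC[C:5]1=[N:4][CH2:2][C:1](C)=[C:6]1c1ccc(C#N)cc1`. As drawn, from left to right, this step is a 1,3-dipolar cycloaddition of a nitrile ylide to an alkyne.

Take `CC[C:5]#[N+:4][CH2-:2]` and read it from the left: an ethyl group sits on C5, C5 is triple-bonded to N4, N4 carries a formal positive charge, and N4 is bonded to C2, a methylene end with a formal negative charge. Now take `C[C:1]#[C:6]c1ccc(C#N)cc1`: a methyl group sits on C1, C1 and C6 are joined by a triple bond, and C6 carries a benzene ring with a cyano group at the position opposite. Then look at the right-hand side, `CC[C:5]1=[N:4][CH2:2][C:1](C)=[C:6]1c1ccc(C#N)cc1`. Walk round from C5 through N4, C2, C1 and C6 and you are back at C5. That walk closes a five-membered ring. C6-C1 and C5-N4 are each a triple bond on the left of the arrow and a double bond on the right, and the methyl, the ethyl and the ring with its cyano group remain on C1, C5 and C6. The formal charges you saw on N4 and C2 are gone from the drawing.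

Now we need numbers. The level is B3LYP-D3(BJ)/def2-SVP in the gas phase, the energies are given in electronic energy and a barrier is counted from the complex of the two partners, unless something else is named. By bond order is meant the Wiberg bond order in the IAO basis, by charge the IAO charge.

Where does the transition state lie? The transition state lies at 27% of the stretch of the path in which the bonds change. And how high is it? The calculation gives a barrier that comes to 11.2 kcal/mol in electronic energy above the complex of the two partners at B3LYP-D3(BJ)/def2-SVP in the gas phase. Right beside it stands a barrier that comes to 13.1 kcal/mol in electronic energy above the complex of the two partners at ωB97M-V/def2-TZVP//B3LYP-D3(BJ)/def2-SVP in the gas phase. How far have the bonds come at that point? Judged by how far the bond changes have come at the transition state, 18% on average (under 40% early, over 60% late), the transition state is early; the per cent of the stretch says where it lies on the way, which is another measure. Along the path the bonds change in one stage.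

Now put your eye on C5-C6 and C2-C1, the two bonds being made. 27% into the stretch of the path in which the bonds change, the electronic energy at B3LYP-D3(BJ)/def2-SVP in the gas phase stands at 11.2 kcal/mol above the complex of the two partners; C5-C6 is 2.52 Å long (bond order 0.14), C2-C1 is 2.43 Å long (0.23). Stay with C5-C6 and C2-C1 and move on along the path. 74% into that stretch the energy stands at -29.2 kcal/mol; C5-C6 is 2.03 Å long (bond order 0.69), C2-C1 is 1.67 Å long (0.90). The path goes on beyond the point at 74% of that stretch: the energy there is still 53.8 kcal/mol above the minimum at the product end of the path. For this step, you have a -83.0 kcal/mol reaction energy in electronic energy between the minima at the two ends of the path at B3LYP-D3(BJ)/def2-SVP in the gas phase.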